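We have `Fc1ccccc1[C:8]#[N+:1][S-:6].CC[C:3]#[CH:9]>>CC[c:3]1[s:6][n:1][c:8](-c2ccccc2F)[cH:9]1` on the board, and we begin with what sits on the reacting atoms. In the left-hand partner, C8 carries an ortho-fluorophenyl group and is drawn with a triple bond to N1. The fluorine stands on the ring carbon next to the one bonded to C8. N1 bears the formal positive charge and is bonded to S6, and S6 bears the formal negative charge. The chain of reacting atoms in this partner runs C8, N1, S6. In the other partner, C3 carries an ethyl group, C9 carries one hydrogen, and the two are joined by a triple bond.

Now we read the right-hand side. Two bonds form, C8-C9 and S6-C3. Each end of the chain meets one end of the alkyne: C8 meets C9, and S6 meets C3. C8-N1 and C9-C3 are drawn triple on the left and as ring bonds on the right. Read around, the ring runs S6, N1, C8, C9, C3 and back to S6. The ethyl group stays on C3, the fluorophenyl group stays on C8, and C9 keeps its hydrogen. The formal charges on N1 and S6 are gone on the right.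

As drawn, from left to right, this step is a 1,3-dipolar cycloaddition of a nitrile sulfide to an alkyne.

In how many stages does the path run? The path runs in one stage.

We now walk along that path with our eyes on the atoms of the two new bonds. Barriers are counted from the complex of the two partners; unless something else is named they are given in electronic energy, in the gas phase, at B3LYP-D3(BJ)/def2-SVP. By bond order is meant the Wiberg bond order in the IAO basis.

What do C8-C9 and S6-C3 show on the climb? At 3% of the stretch of the path in which the bonds change the electronic energy at B3LYP-D3(BJ)/def2-SVP in the gas phase is 10.9 kcal/mol above the complex of the two partners, with C8-C9 at 2.55 Å (bond order 0.07), S6-C3 at 2.97 Å (0.07).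

Where does the transition state lie? The transition state comes at 22% of the stretch of the path in which the bonds change.

How far have the bond changes come there? Judged by how far the bond changes have come, the transition state is early.

How high does the transition state stand? The calculation finds a barrier of 14.3 kcal/mol in electronic energy above the complex of the two partners at B3LYP-D3(BJ)/def2-SVP in the gas phase. Beside it we place a barrier of 16.6 kcal/mol in electronic energy above the complex of the two partners at ωB97M-V/def2-TZVP//B3LYP-D3(BJ)/def2-SVP in the gas phase.

We go back to the same two bonds on the far side of the transition state, C8-C9 and S6-C3, where at 74% of the stretch of the path in which the bonds change the electronic energy at B3LYP-D3(BJ)/def2-SVP in the gas phase is 32.5 kcal/mol below the complex of the two partners, with C8-C9 at 1.53 Å (bond order 1.06), S6-C3 at 2.24 Å (0.88).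

At 74% of that stretch the path is not yet at its end: the energy there lies 38.0 kcal/mol above the minimum at the product end of the path. For the step as a whole we have a reaction energy in electronic energy between the minima at the two ends of the path at B3LYP-D3(BJ)/def2-SVP in the gas phase that comes to -70.5 kcal/mol. B3LYP-D3(BJ)/def2-SVP puts this step's reaction energy too high: on the same geometries ωB97M-V/def2-TZVP gives -79.0 kcal/mol.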